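`O=[C:9]1[CH2:5][C:6](C(F)(F)F)=[CH:2][C@@H:7](c2ccccc2)[O:3]1>>O=[C:9]=[O:3].FC(F)(F)[C:6](=[CH2:5])/[CH:2]=[CH:7]/c1ccccc1`

`O=[C:9]1[CH2:5][C:6](Cl)=[CH:2][C@H:7](c2ccccc2)[O:3]1>>O=[C:9]=[O:3].Cl[C:6](=[CH2:5])/[CH:2]=[CH:7]/c1ccccc1`

Read from left to right, both reactions drawn here are of one class: each is a retro-hetero-Diels-Alder loss of carbon dioxide from a 3,6-dihydro-2-pyranone to a diene.

Both reactants share one skeleton, a six-membered ring that is a cyclic ester. Going round the ring, the carbonyl carbon C9 is bonded to the ring oxygen O3 and to the methylene carbon C5; C5 is bonded to C6; C6 is double-bonded to C2; C2 is bonded to C7; and C7, which bears a phenyl group and one hydrogen, closes the ring through O3. In both reactions two bonds break, C5-C9 and C7-O3, and no new bond joins atoms that were apart in the reactant. Among the ring atoms the drawn bonds shift: C5-C6 rises to a double bond, C6-C2 drops to a single bond, C2-C7 rises to a double bond, and O3-C9 rises to a double bond. The one group that is changed stands on C6: a trifluoromethyl group in the trifluoromethyl member, a chlorine atom in the chloro member. C6 is neither end of a breaking bond; it is the direct neighbour of C5, which loses its bond to C9. Each reaction gives two products. One is carbon dioxide, built from C9, O3 and the carbonyl oxygen. The other is an open-chain diene that ends in a methylene group at C5 and carries the changed group on C6 and the phenyl group on C7.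

Every barrier below is computed at B3LYP-D3(BJ)/def2-SVP in the gas phase; both kinds of energy are asked on one set of geometries, optimised at B3LYP-D3(BJ)/def2-SVP, with the harmonic frequencies from there; for either member a barrier is the height above the reactant at its lowest located minimum; which barrier is the lower is said only for gaps over 1.0 kcal/mol; the free energies are for 298.15 K, each molecule taken as an ideal gas at 1 atm. In electronic energy one finds a barrier of 33.2 kcal/mol for the trifluoromethyl member and of 29.7 kcal/mol for the chloro member: the chloro member has the lower one, by 3.5 kcal/mol. The trifluoromethyl member's barrier stands at 32.0 kcal/mol and the chloro member's at 28.1 kcal/mol in free energy: the two lie 3.9 kcal/mol apart, and the chloro member has the lower barrier. With the change of the kind of energy the trifluoromethyl member's barrier moves by -1.2 kcal/mol and the chloro member's by -1.6 kcal/mol; with its sign, as the chloro member's barrier less the trifluoromethyl member's, the gap reads -3.5 kcal/mol and then -3.9 kcal/mol: a move of 0.4 kcal/mol. With 387 pairs of 306 reactions of this class counted, 2.1 kcal/mol is the median size of a barrier's move and 0.5 kcal/mol that of a gap's; eight of ten gaps move by 1.1 kcal/mol or less; 267 of the pairs have a gap that is called in electronic energy: in free energy the order is kept in 242 of these, turned round in 1 and too close to call in 24; the count holds this pair too. For a further pair of this class, carry the gap over from electronic energy to free energy unchanged and allow 1.1 kcal/mol, which covers eight cases of ten; against a gap's 0.5 kcal/mol, a barrier's own median move is 2.1 kcal/mol: twice as much or more; these numbers leave aside how near the harmonic treatment comes to the truth. The gap of this pair moves by 0.4 kcal/mol, which lies within the 1.1 kcal/mol of eight in ten; and the order stands: the lower barrier is the chloro member's in electronic energy and in free energy.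

How often such an estimate holds was counted on some computed cases of the class; for further cases it may hold less often.

Outside that comparison, on the same geometries, the more reliable ωB97M-V/def2-TZVP gives electronic barriers of 41.2 kcal/mol for the trifluoromethyl member and 37.0 kcal/mol for the chloro member.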